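Which bonds, by their atom labels, have to be made and which broken in `O=c1o[cH:8][cH:3][cH:1][cH:9]1.C/[CH:2]=[CH:5]\Cl>>C[C@@H:2]1[C@H:9]2C(=O)O[C@H:8]([CH:3]=[CH:1]2)[C@@H:5]1Cl`?

As drawn, from left to right, this step is a Diels-Alder reaction of a 2-pyrone with an alkene.

Two bonds form, C9-C2 and C8-C5. No atom leaves either molecule, and what is lost is double-bond order: C9-C1, C3-C8 and C2-C5 each drop to a single bond, while C1-C3 rises to a double bond.

What are the two molecules that enter? The pyrone `O=c1cccco1` is a six-membered lactone ring of five carbons and one oxygen. The alkene `C/[CH:2]=[CH:5]\Cl` is a chlorinated propene, with its methyl group and its chlorine drawn cis across C2-C5.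

What sits at the four reacting atoms? Each of them carries one hydrogen. On the pyrone, C8 bears the ring oxygen and C9 the carbonyl carbon; on the alkene, C2 bears the methyl group and C5 the chlorine. The new bonds pair the methyl-bearing C2 with C9 and the chlorine-bearing C5 with C8.

What comes out? The product `C[C@H:2]1[C@@H:5](Cl)[C@H:8]2[CH:3]=[CH:1][C@@H:9]1C(=O)O2` is one molecule, a bridged bicyclic lactone. C8 and C9 are its bridgeheads, and three bridges of two atoms each run between them: the ring oxygen with the carbonyl carbon, C3 with C1, and C5 with C2. All four reacting carbons are stereocentres as drawn.

The two reaction energies told here are taken between the separate, relaxed molecules of the two sides, as the product side's energy less the reactant side's; throughout this class two molecules become one; geometries, harmonic frequencies and energies are all computed at B3LYP-D3(BJ)/def2-SVP in the gas phase.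

The electronic reaction energy of this step, -24.0 kcal/mol, becomes -19.2 kcal/mol with zero-point energy: the correction amounts to +4.8 kcal/mol.

The correction is a change in zero-point energy, the energy that every vibration keeps even at absolute zero: where two molecules join, part of their translation and rotation turns into new vibrations, which add to the product side's zero-point energy.

Taking every class together, over 22,029 computed steps in which two molecules become one, none larger than 28 non-hydrogen atoms, the corrections centre on a median of +4.5 kcal/mol, with four in five between +3.4 kcal/mol and +5.6 kcal/mol; so a step of no known class is estimated by its electronic reaction energy plus 4.5 kcal/mol, with 1.1 kcal/mol as the margin. That count is mostly of cycloadditions, though, and a whole class of any kind can lie outside its margin.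

The 317 steps counted for this class have their median correction at +4.5 kcal/mol, and four in five of the corrections lie between +4.1 kcal/mol and +4.9 kcal/mol; this step's own correction lies inside that range.

For a further step of the class: add 4.5 kcal/mol to its electronic reaction energy to obtain the one with zero-point energy; margin 0.4 kcal/mol, as far as that range reaches from the median; what the margin covers is the correction's spread, not the error of a reaction energy.

This step by the coarser rule: -19.5 kcal/mol, against -19.2 kcal/mol from the calculation, a gap of 0.3 kcal/mol, inside that rule's margin of 1.1 kcal/mol.

By the class's median, -24.0 kcal/mol plus 4.5 kcal/mol, the estimate for this step is -19.5 kcal/mol: a gap of 0.3 kcal/mol to the computed -19.2 kcal/mol, inside the class's margin of 0.4 kcal/mol; of the two rules neither lands nearer.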